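`CC[C:8]#[N+:3][N-:7]C.COC[C:6]#[N:2]`

The bonds to be made are C8-N2 and N7-C6, in the reaction `CC[C:8]#[N+:3][N-:7]C.COC[C:6]#[N:2]>>CC[c:8]1[n:3][n:7](C)[c:6](COC)[n:2]1`. As drawn, from left to right, this step is a 1,3-dipolar cycloaddition of a nitrile imine to a cyano group. The molecule that holds C8, N3 and N7 is the nitrile imine: a chain of three atoms in which C8 is triply bonded to N3, N3 bears a formal positive charge and N7 bears a formal negative charge. An ethyl group stands on C8 and a methyl group on N7. The other molecule is methoxyacetonitrile, whose cyano group consists of C6 triply bonded to N2; a methoxymethyl group stands on C6, and N2 is a terminal nitrogen with no substituent. The product side holds a single neutral molecule, a five-membered ring of two carbons and three nitrogens, running C8, N3, N7, C6, N2 and back to C8. In this ring, drawn with localised bonds, C8 is doubly bonded to N3 and C6 is doubly bonded to N2. The formal charges on N3 and N7 are gone, and no atom of the product bears one. The class is one in which two molecules become one; geometries, harmonic frequencies and energies are all computed at B3LYP-D3(BJ)/def2-SVP in the gas phase; a reaction energy here is the product side's energy less the reactant side's, taken between the separate, relaxed molecules of the two sides. For this step the calculation gives a reaction energy of -88.3 kcal/mol in electronic energy and of -82.7 kcal/mol with zero-point energy: its correction is +5.6 kcal/mol. Zero-point energy is what vibrations hold even at absolute zero; where two molecules join, part of their translation and rotation turns into new vibrations, which add to the product side's zero-point energy. Whatever the class, over 22,029 computed steps in which two molecules become one, the largest with 28 non-hydrogen atoms, the corrections have their median at +4.5 kcal/mol; +3.4 kcal/mol to +5.6 kcal/mol holds four in five; without a class to go by, the estimate is the electronic reaction energy plus 4.5 kcal/mol, give or take 1.1 kcal/mol. That margin comes from the classes counted, most of them cycloadditions, and holds less often outside them. The 63 steps counted for this class have their median correction at +5.4 kcal/mol, and four in five of the corrections lie between +5.0 kcal/mol and +6.5 kcal/mol; the step told here stands inside that range. With the class known, add 5.4 kcal/mol to a further step's electronic reaction energy to get the one with zero-point energy, with a margin of 1.1 kcal/mol, as far as that range reaches from the median; neither margin says how accurate a reaction energy is at this level: each measures the spread of the correction. Here the rule by the count of molecules yields -83.8 kcal/mol and the calculation -82.7 kcal/mol: a gap of 1.1 kcal/mol, inside that rule's margin of 1.1 kcal/mol. The class's rule on this step: -88.3 kcal/mol plus 5.4 kcal/mol gives -82.9 kcal/mol, 0.2 kcal/mol from the computed -82.7 kcal/mol, inside the class's margin of 1.1 kcal/mol; on this step the class's rule is the closer of the two.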